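Which bonds change when this azide gives up its nitrogen, and where does the step stand in its class?

Start with the groups at the reacting atoms in the step as drawn, `COC(=O)CC[CH2:2][C:5](=O)[N:8]=[N+:7]=[N-:4]>>COC(=O)CC[CH2:2][N:8]=[C:5]=O.[N:7]#[N:4]`: the carbonyl carbon C5 carries its oxygen, the methylene carbon C2 and the azide nitrogen N8. The step drawn here, read from left to right, is a Curtius rearrangement.

The left side is one molecule, `COC(=O)CC[CH2:2][C:5](=O)[N:8]=[N+:7]=[N-:4]`, an open chain with a methyl ester at one end and an acyl azide at the other. Three methylene carbons link those ends, and C2 is the one bonded to C5. In the azide group, N8 is bonded to C5 and to N7, N7 carries the formal plus charge, and the terminal N4 carries the formal minus charge. The right side holds two molecules. One is `COC(=O)CC[CH2:2][N:8]=[C:5]=O`, an isocyanate, in which N8 stands between C2 and C5. The other is `[N:7]#[N:4]`, dinitrogen, built from N7 and N4. The new bond is C2-N8. C2-C5 breaks, and N8-N7 breaks. C5-N8 rises to a double bond. N7-N4, drawn double on the left, is a triple bond on the right, and N7 and N4 carry no formal charge there.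

The geometries come from B3LYP-D3(BJ)/def2-SVP and stay the same at both levels; each reaction energy is taken between the separate, relaxed molecules of the two sides; the energies are electronic, in the gas phase. This step's reaction energy is -44.3 kcal/mol at B3LYP/def2-SVP and -43.1 kcal/mol at B3LYP-D3(BJ)/def2-SVP; the shift is +1.2 kcal/mol. For this class (224 counted steps), shifts run from +2.4 kcal/mol to +3.8 kcal/mol in eight cases of ten, with a median of +3.2 kcal/mol; this step, one of those counted, lies under that span. On a further step of the class, add 3.2 kcal/mol to the value at B3LYP/def2-SVP, and the result estimates its reaction energy at B3LYP-D3(BJ)/def2-SVP; the margin is 0.8 kcal/mol, as far as that span reaches from the median; what the margin covers is the shift's spread among the counted steps, not the error of either level. Applied to this step, the rule turns -44.3 kcal/mol into -41.1 kcal/mol (plus 3.2 kcal/mol), where B3LYP-D3(BJ)/def2-SVP gives -43.1 kcal/mol, a gap of 2.0 kcal/mol, outside the margin. This step's reaction energy is better taken from ωB97M-V/def2-TZVP, which on the same geometries gives -51.0 kcal/mol.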